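The aldehyde `[O:4]=[CH:2]c1ncco1` carries an oxazole ring on its carbonyl carbon C2. The diene `[CH2:6]=[CH:3]/[CH:9]=[CH:8]/c1ccco1` carries a 2-furyl group on its terminal carbon C8, and the diene `[CH2:6]=[CH:3]/[CH:9]=[CH:8]/C` carries a methyl group on that same atom. The other diene terminus, C6, is a methylene end in both. With the first diene the reaction is drawn as `c1coc(/[CH:8]=[CH:9]/[CH:3]=[CH2:6])c1.c1coc([CH:2]=[O:4])n1>>c1coc([C@@H:8]2[CH:9]=[CH:3][CH2:6][O:4][C@H:2]2c2ncco2)c1`. C8-C2 and C6-O4 form, which closes a six-membered ring that also holds C9 and C3. C2-O4, C8-C9 and C3-C6 each drop to a single bond, and C9-C3 rises to a double bond. The two reactions differ in the group on C8 alone, and C8 is an atom that receives a new bond.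

The forecaster reasoned that the oxazole ring would make the aldehyde electron-poor, so that the diene would supply the electrons. Anything helping the diene hold positive character should lower the barrier. A methyl group was thought to be a weak donor. A 2-furyl group was expected to raise the diene's highest occupied orbital considerably further. The forecaster argued that the furyl ring would also spread developing positive character through its own pi system. Some loss of conjugation at C8 and the size of the furyl ring should count against it. The forecaster concluded that the 2-furyl member would have the lower barrier and guessed a figure for the gap.

Here the level is ωB97M-V/def2-TZVP//B3LYP-D3(BJ)/def2-SVP in the gas phase, energies are told in electronic energy and a barrier is measured from the separated molecules, save where something else is named. The members are compared by their exo transition states, and the endo ones are left out. On the order of the two barriers, the blind forecast that the 2-furyl member would have the lower barrier does not hold: the barrier in electronic energy above the separated molecules at ωB97M-V/def2-TZVP//B3LYP-D3(BJ)/def2-SVP in the gas phase for the methyl member, 23.7 kcal/mol, is lower than that for the 2-furyl member, 25.2 kcal/mol. The blind forecast of 1.5 kcal/mol for the gap by which the 2-furyl member would lie below the other, both barriers taken in electronic energy above the separated molecules at ωB97M-V/def2-TZVP//B3LYP-D3(BJ)/def2-SVP in the gas phase, came out 3.0 kcal/mol too large. In the calculation, the barrier in electronic energy above the separated molecules at ωB97M-V/def2-TZVP//B3LYP-D3(BJ)/def2-SVP in the gas phase of the methyl member lies 1.5 kcal/mol below that of the 2-furyl member.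

The group that was changed stands on C8. The bond to look at next is C8-C2. The saddle point of the 2-furyl member shows lengths of 2.22 Å for C8-C2 and 1.84 Å for C6-O4 at the transition state of the 2-furyl member, and that of the methyl member shows lengths of 2.19 Å for C8-C2 and 1.90 Å for C6-O4 at the transition state of the methyl member. For the progress of these bonds, the bond orders are of Wiberg's kind, in the IAO basis, at B3LYP-D3(BJ)/def2-SVP. The two members are about the same in the C8-C2 distance, the share of its change in bond order that C8-C2 has made and the share of its change in bond order that C6-O4 has made, all at the transition state. At the methylene end, C6-O4 at the transition state of the methyl member, 1.90 Å, is longer than that bond at the transition state of the 2-furyl member, 1.84 Å. As for the place of the saddle point along the path, the transition state is central in both members. For the whole step from the separate molecules to the ring, the reaction energy in electronic energy between the separate, relaxed molecules of the two sides at ωB97M-V/def2-TZVP//B3LYP-D3(BJ)/def2-SVP in the gas phase for the methyl member, -26.6 kcal/mol, is lower than that for the 2-furyl member, -23.5 kcal/mol. Last comes the comparison at the geometry's own level: the barrier in electronic energy above the separated molecules at B3LYP-D3(BJ)/def2-SVP in the gas phase for the methyl member, 17.9 kcal/mol, is lower than that for the 2-furyl member, 20.3 kcal/mol.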